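The drawing `Br[c:6]1o[cH:7][cH:1][cH:9]1.Fc1ccc([CH:3]=[O:4])cc1>>Fc1ccc([C@H:3]2[C@H:7]3O[C@:6](Br)([CH:9]=[CH:1]3)[O:4]2)cc1` sets two molecules side by side. In the five-membered ring of the first, a bromine atom sits on C6, a hydrogen sits on C7, and the ring oxygen stands next to both of these carbons. In the second, C3 carries a hydrogen and a benzene ring with fluorine at the opposite corner, and it is doubly bonded to O4. The step drawn here, read from left to right, is a hetero-Diels-Alder reaction of a diene with a heterodienophile. Two bonds form: C7-C3 joins the hydrogen-bearing ring carbon to the aldehyde carbon, and C6-O4 joins the bromine-bearing ring carbon to the aldehyde oxygen. C3-O4 drops to a single bond, C7-C1 and C9-C6 each drop to a single bond, and C1-C9 rises to a double bond. In the drawn product, C3, O4, C6, C9, C1 and C7 make up a ring of six atoms, and the old ring oxygen stays bonded to both C6 and C7 as a bridge.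

How high is the barrier of this step? From which starting point is it counted, and how far does its value move with the level of theory and with a surrounding solvent?

Here the level is ωB97M-V/def2-TZVP//B3LYP-D3(BJ)/def2-SVP in the gas phase, energies are told in electronic energy and a barrier is measured from the separated molecules, save where something else is named. At the exo saddle point, where the reacting atoms form a ring of six atoms, the calculation finds a barrier that comes to 25.7 kcal/mol above the separated molecules, in electronic energy at ωB97M-V/def2-TZVP//B3LYP-D3(BJ)/def2-SVP in the gas phase.

The two partners also form a complex, and that minimum offers a second starting point. The same saddle point, taken from there, carries a barrier that comes to 29.9 kcal/mol above the complex of the two partners, in electronic energy at ωB97M-V/def2-TZVP//B3LYP-D3(BJ)/def2-SVP in the gas phase. The level on which the geometries were optimised has its own gap between the two zeros. Counted from the complex of the two partners the barrier in electronic energy at B3LYP-D3(BJ)/def2-SVP in the gas phase is 5.9 kcal/mol higher than counted from the separated molecules. Keep basis-set superposition in mind: with a double-zeta basis, partners that sit close use each other's basis functions, so the complex and the saddle point both come out a few kcal/mol too low relative to the separated molecules.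

Now let the geometries stand and change the method applied to them. What does each one make of the same three structures? With the saddle point and the minima on both sides kept as optimised at B3LYP-D3(BJ)/def2-SVP, the barrier in electronic energy above the separated molecules in the gas phase comes to 25.5 kcal/mol at B3LYP-D3(BJ)/def2-SVP, 28.7 kcal/mol at B3LYP-D3(BJ)/def2-TZVP, 24.1 kcal/mol at M06-2X/6-31G(d), 29.4 kcal/mol at ωB97X-D/def2-TZVP and 25.7 kcal/mol at ωB97M-V/def2-TZVP. Pair by pair, set against B3LYP-D3(BJ)/def2-SVP, B3LYP-D3(BJ)/def2-TZVP//B3LYP-D3(BJ)/def2-SVP raises the barrier, counted from the separated molecules, by 3.2 kcal/mol; both barriers are in electronic energy in the gas phase. In the second pair, set against B3LYP-D3(BJ)/def2-SVP, ωB97X-D/def2-TZVP//B3LYP-D3(BJ)/def2-SVP raises the barrier, counted from the separated molecules, by 3.9 kcal/mol; both barriers are in electronic energy in the gas phase. In the third pair, set against B3LYP-D3(BJ)/def2-SVP, M06-2X/6-31G(d)//B3LYP-D3(BJ)/def2-SVP lowers the barrier, counted from the separated molecules, by 1.4 kcal/mol; both barriers are in electronic energy in the gas phase.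

Last comes the question of how far the surroundings move the barrier. Going from the gas phase to a conductor-like polarizable continuum model of acetonitrile at B3LYP-D3(BJ)/def2-SVP, in electronic energy, moves the barrier, counted from the separated molecules, by 0.1 kcal/mol: the two values count as about the same. In the second comparison, going from the gas phase to the SMD (solvation model based on density) continuum model of acetonitrile at B3LYP-D3(BJ)/def2-SVP, in electronic energy, moves the barrier, counted from the separated molecules, by 0.5 kcal/mol: the two values count as about the same. For the other solvent, going from the gas phase to a conductor-like polarizable continuum model of toluene at B3LYP-D3(BJ)/def2-SVP, in electronic energy, moves the barrier, counted from the separated molecules, by 0.0 kcal/mol: the two values count as about the same. In the last of these comparisons, going from the gas phase to the SMD (solvation model based on density) continuum model of toluene at B3LYP-D3(BJ)/def2-SVP, in electronic energy, moves the barrier, counted from the separated molecules, by 0.2 kcal/mol: the two values count as about the same.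

Where does the step lead? The path shows a 6.9 kcal/mol reaction energy between the minima at the two ends of the path, in electronic energy at ωB97M-V/def2-TZVP//B3LYP-D3(BJ)/def2-SVP in the gas phase. The calculation gives a 14.8 kcal/mol reaction energy between the minima at the two ends of the path, in electronic energy at B3LYP-D3(BJ)/def2-SVP in the gas phase.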